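`c1ccc(/[CH:5]=[CH:2]/[CH2:4][SiH3:3])cc1>>c1ccc([C@H:5]([SiH3:3])[CH:2]=[CH2:4])cc1`

`COC/[CH:5]=[CH:2]/[CH2:4][SiH3:3]>>COC[C@H:5]([CH:2]=[CH2:4])[SiH3:3]`

As drawn, from left to right, either reaction is a 1,3-silyl shift of an allylsilane.

One group separates the two drawings: the phenyl member has a phenyl ring on C5, and the methoxymethyl member has a methoxymethyl chain on that carbon. The rest of the two starting molecules is identical. Each has a chain of three carbons, C4, C2 and C5. C4 is a methylene carbon that holds the silyl group through its silicon atom, Si3, and a carbon-carbon double bond joins C2 to C5.

In both reactions the silyl group changes carbon: Si3-C4 breaks and Si3-C5 forms. The double bond shifts as well: C2-C5 drops to a single bond and C4-C2 rises to a double bond.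

The changed group therefore sits directly on C5, an atom that gains a bond to silicon. In the phenyl member, C5 is attached to a ring carbon. In the methoxymethyl member, it is attached to a methylene carbon that carries the ether oxygen.

Each product ends in a vinyl group made of C2 and C4. Its C5 carries that vinyl group, the silyl group, a hydrogen and the member's own group.

All barriers here are electronic energies from one level, B3LYP-D3(BJ)/def2-SVP; both members' barriers are counted from the reactant at its lowest located minimum; at 1.0 kcal/mol or less a gap counts as too close to call; each structure is the one optimised in the gas phase, with the solvent model added by a single-point calculation.

In the gas phase, the phenyl member has a barrier of 48.2 kcal/mol and the methoxymethyl member one of 49.2 kcal/mol; the gap, 1.0 kcal/mol, is too close to call.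

The barriers in a conductor-like polarizable continuum model of acetonitrile are 47.3 kcal/mol for the phenyl member and 49.6 kcal/mol for the methoxymethyl member; the gap is 2.3 kcal/mol, and the lower barrier is the phenyl member's.

From the gas phase to the conductor-like model of acetonitrile the phenyl member's barrier moves by -0.9 kcal/mol and the methoxymethyl member's by +0.4 kcal/mol; with its sign, as the methoxymethyl member's barrier less the phenyl member's, the gap reads +1.0 kcal/mol and then +2.3 kcal/mol: a move of 1.3 kcal/mol.

For the 257 pairs counted in this class, which 198 reactions make up, the same change of medium moves a barrier by 1.1 kcal/mol in the median and a pair's gap by 0.3 kcal/mol, sizes without sign; eight of ten gaps move by 0.9 kcal/mol or less; of the 166 pairs whose gap is called in the gas phase, the order in the conductor-like model of acetonitrile is the same in 160, the reverse in none and too close to call in 6; this pair is one of those counted.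

With a further pair of the class in view, the gap in the gas phase carries over to the conductor-like model of acetonitrile as it is, within 0.9 kcal/mol in eight cases of ten; a single barrier is another matter: its median move, 1.1 kcal/mol, is at least twice the gap's, 0.3 kcal/mol; what is counted is what the change of medium does to a pair's gap, not the error of the continuum model.

For this pair the gap's move is 1.3 kcal/mol: beyond the 0.9 kcal/mol that covers eight cases of ten; too close to call in the gas phase, the pair's order is called in the conductor-like model of acetonitrile: the phenyl member has the lower barrier.

How often such an estimate holds was counted on some computed cases of the class; for further cases it may hold less often.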